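Start with the groups at the reacting atoms in `CC[C:4]1=[CH:3][CH:9]=[CH:7]C1.C[N:2]=[CH2:8]>>CC[C@:4]12C[C@H:7]([CH:9]=[CH:3]1)[CH2:8][N:2]2C`: C4, one end of the diene, carries an ethyl group and no hydrogen; C7, the other end, carries one hydrogen; N2 carries a methyl group; and C8 is a methylene end with two hydrogens.

As drawn, from left to right, this step is a hetero-Diels-Alder reaction of a diene with a heterodienophile.

The left-hand molecule `CC[C:4]1=[CH:3][CH:9]=[CH:7]C1` is a cyclopentadiene with the ethyl group on the ring: its double bonds are C3-C4 and C7-C9, and one ring methylene carbon links C4 and C7. The right-hand molecule `[CH2:8]=[N:2]C` is an imine, with C8-N2 as its double bond. The product `CC[C@:4]12[CH:3]=[CH:9][C@H:7]([CH2:8][N:2]1C)C2` is a single bicyclic tertiary amine. Two bonds form: C7-C8 joins one end of the diene to the methylene end of the imine, and C4-N2 joins the ethyl-bearing end of the diene to nitrogen. C8-N2 drops to a single bond, as do C3-C4 and C7-C9, while C9-C3 rises to a double bond, the one double bond of the product. The new six-membered ring runs through C4, C3, C9, C7, C8 and N2. The old ring methylene carbon now spans that ring as a one-carbon bridge. C4 and C7 are the two bridgeheads, and both are stereocentres as drawn.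

The class is one in which two molecules become one; for both reaction energies the reactant side's energy is taken off the product side's: a difference between the separate, relaxed molecules of the two sides; everything here is at B3LYP-D3(BJ)/def2-SVP in the gas phase, the geometries and harmonic frequencies too; 298.15 K, every species an ideal gas at 1 atm. A correction of +18.9 kcal/mol leads from this step's reaction energy of -19.4 kcal/mol in electronic energy to -0.5 kcal/mol in free energy. By itself the entropy term is +15.3 kcal/mol: of two molecules' translation and rotation only one molecule's is left in the product; the rest of the correction, +3.6 kcal/mol, is zero-point energy and thermal enthalpy. Taking every class together, over 22,021 computed steps in which two molecules become one, none larger than 28 non-hydrogen atoms, the median correction is +18.1 kcal/mol, four in five from +16.1 kcal/mol to +19.7 kcal/mol; without a class to go by, the estimate is the electronic reaction energy plus 18.1 kcal/mol, give or take 2.0 kcal/mol. That margin comes from the classes counted, most of them cycloadditions, and does not hold for every class: many steps that join two molecules add only about 15 kcal/mol. Set apart as this class, 648 counted steps show a median correction of +18.7 kcal/mol, with +17.1 kcal/mol to +19.4 kcal/mol for four in five; this step lies inside that range. To estimate the reaction energy in free energy of a further step of this class, add 18.7 kcal/mol to its electronic reaction energy and allow 1.6 kcal/mol, that range's farthest reach from its median; what the margin covers is the correction's spread, not the error of a reaction energy. This step by the coarser rule: -1.3 kcal/mol, against -0.5 kcal/mol from the calculation, a gap of 0.8 kcal/mol, inside that rule's margin of 2.0 kcal/mol. The class's rule yields -19.4 kcal/mol plus 18.7 kcal/mol, that is -0.7 kcal/mol, and leaves 0.2 kcal/mol to the computed -0.5 kcal/mol: inside the class's margin of 1.6 kcal/mol; the nearer estimate is the class's.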